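The step as drawn joins two molecules: `c1cc2c([nH]c(n2)SCC(Nc2ccc(cc2)C(/[CH:8]=[CH:6]/c2c(O)ccc3ccccc32)=O)=O)cc1.[CH:2]1[CH:9]=[CH:3]C[CH:1]=1>>C1[C@@H:1]2[C@@H:8](C(=O)c3ccc(NC(=O)CSc4nc5ccccc5[nH]4)cc3)[C@@H:6]([C@H:3]1[CH:9]=[CH:2]2)c1c2ccccc2ccc1O`. In the substrate, C8 and C6 are the two carbons of an alkene. C8 bears a ketone carbonyl whose benzene ring carries an amide nitrogen in the para position, and C6 bears a naphthyl ring with a hydroxyl group on the neighbouring ring carbon. In the cyclopentadiene, C3-C9 and C2-C1 are drawn as double bonds, linked through C9-C2. Between the two sides, C6-C3 and C8-C1 form. C8-C6, C3-C9 and C2-C1 each drop to a single bond, and C9-C2 rises to a double bond. The amide side chain holds no bond that changes.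

In kind, the step is a Diels-Alder reaction.

The forecaster had the structures, the bonds that change, the method and the questions, but no number. The forecaster reasoned that the ketone would make the alkene electron-poor. It expected the largest acceptor orbital coefficient on C6, and it reasoned that C6-C3 should therefore be the shorter of the new bonds at the transition state. The forecaster expected only a moderate gap between the two lengths. The hydroxynaphthyl group on C6 was thought to donate into the alkene and dull its electrophilicity. The forecaster argued that this group would also hinder the approach. The forecaster judged the ketone on C8 a weaker acceptor than a simple ketone through conjugation of its ring with the amide nitrogen.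

For the barrier, the forecaster reasoned that the cyclopentadiene should be a very reactive diene locked in its reactive shape. It reasoned that the aryl group on C6 would add cost to the approach and would sacrifice conjugation between the alkene and the ring. The forecaster thought that both costs would raise the barrier. It expected the twist of the naphthyl group in the reactant to soften that penalty slightly. The forecaster assumed that contact between the diene and the large aromatic surfaces would lower the electronic energy.

How high does the barrier lie?

Both energies and geometries stem from a neural network potential, OrbMol v2. The potential approximates ωB97M-V with def2-TZVPD. Geometries and energies both carry a correction from a small network taught on like steps at the potential's target DFT level. The scale is gas-phase electronic energy, from the separated molecules. The calculation finds a 12.3 kcal/mol barrier. The blind guess of 14.0 kcal/mol for the barrier came out 1.7 kcal/mol too high. For the step as a whole, the two sides differ by a -24.4 kcal/mol reaction energy between the separated, relaxed molecules of both sides. The barrier is that of one starting conformer.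

The saddle point itself comes next. GFN2-xTB provided the Wiberg bond orders and the charges. The alkene of the substrate appears there with a C8-C6 bond order of 1.38 at the saddle point. Within the cyclopentadiene, the same structure shows a C3-C9 bond order of 1.42, a C9-C2 bond order of 1.41 and a C2-C1 bond order of 1.47. The new bonds carry a C6-C3 bond order of 0.38 and a C8-C1 bond order of 0.28.

Now the distances. The product has C6-C3 of length 1.57 Å at the path's product end and C8-C1 measuring 1.58 Å at the product end. The optimised saddle point shows C6-C3 at 2.10 Å. The forecast of 2.08 Å for C6-C3 turned out 0.02 Å too short. The same structure also has C8-C1 measuring 2.28 Å in the transition structure. The forecast of 2.47 Å for C8-C1 ended up 0.19 Å too long. The carbonyl group on the alkene lies under the diene (endo), and the other approach is not told here.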